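Notes to self on this step. In `C[C:1]1=[N+:2]([O-:6])CCC1.COC(=O)OC[C:3]#[CH:7]>>COC(=O)OC[C:3]1=[CH:7][O:6][N:2]2CCC[C@:1]21C`, two bonds have to be made, C1-C3 and O6-C7, and none has to be broken as drawn.

Left side. The first partner is a five-membered ring of C1, N2 and three methylene carbons. C1 carries a methyl group and is doubly bonded to N2. N2 carries the formal positive charge, and O6, bonded to N2, carries the formal negative charge. The second partner has its triple bond between C3 and C7. C7 carries the hydrogen, and C3 carries a methylene group that links through oxygen to a methyl carbonate group.

Right side. C1 is joined to C3 and O6 is joined to C7, so a new ring closes through C1, N2, O6, C7 and C3, five atoms in all. This ring shares C1 and N2 with the old ring. C1-N2 drops to a single bond, and C3-C7 is drawn double in place of triple. C1 now has four single bonds and no hydrogen, and the formal charges on N2 and O6 are gone. The carbonate side chain on C3 and the methyl group on C1 come through unchanged as drawn.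

The step drawn here, read from left to right, is a 1,3-dipolar cycloaddition of a nitrone to an alkyne.

Convention for these notes: unless something else is named, barriers are counted from the complex of the two partners and given in electronic energy, in the gas phase, at B3LYP-D3(BJ)/def2-SVP. For the new bonds, by bond order is meant the Wiberg bond order in the IAO basis.

How far apart do C1 and C3 stand, and O6 and C7, at a point on the way up? 25% of the way along the stretch of the path in which the bonds change, the electronic energy at B3LYP-D3(BJ)/def2-SVP in the gas phase lies 16.0 kcal/mol above the complex of the two partners; C1-C3 measures 2.47 Å (bond order 0.14), O6-C7 measures 2.17 Å (0.20).

Where does the transition state lie? The transition state lies at 42% of the stretch of the path in which the bonds change.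

How high is the climb to it? The calculation finds a barrier that comes to 18.7 kcal/mol above the complex of the two partners, in electronic energy at B3LYP-D3(BJ)/def2-SVP in the gas phase. Beside it stands a barrier that comes to 21.0 kcal/mol above the complex of the two partners, in electronic energy at ωB97M-V/def2-TZVP//B3LYP-D3(BJ)/def2-SVP in the gas phase.

How far have the bond changes come there? Judged by how far the bond changes have come at the transition state, 32% on average (under 40% early, over 60% late), the transition state is early; the per cent of the stretch says where it lies on the way, which is another measure. The path runs in one stage.

C1, C3, O6 and C7 are the atoms to look at once more. 76% of the way along the stretch of the path in which the bonds change, the electronic energy at B3LYP-D3(BJ)/def2-SVP in the gas phase lies 0.5 kcal/mol below the complex of the two partners; C1-C3 measures 1.92 Å (bond order 0.72), O6-C7 measures 1.62 Å (0.83). The path goes on beyond the point at 76% of that stretch: the energy there is still 35.3 kcal/mol above the minimum at the product end of the path. The calculation arrives at a -35.8 kcal/mol reaction energy between the minima at the two ends of the path, in electronic energy at B3LYP-D3(BJ)/def2-SVP in the gas phase.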